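What sits on the reacting atoms in `CC(C)(C1CCCC1)[CH:8]=[O+:4][BH3-:9]>>CC(C)(C1CCCC1)[CH2:8][O:4][BH2:9]`? C8 bears one hydrogen of its own and a quaternary carbon, which carries two methyl groups and a cyclopentyl ring. O4 links C8 to B9, and B9 holds H9 and two other hydrogens. On the left O4 has a formal plus charge and B9 a formal minus charge; on the right both charges are gone.

The step drawn here, read from left to right, is a hydride shift from boron to carbon in the Lewis adduct of a borane and a carbonyl compound.

What must change? The H9-C8 bond forms, the B9-H9 bond breaks, and C8-O4 drops to a single bond. The drawing gives no cost for any of this, and a sceptic asks what could fairly be expected from it alone. The forecaster pictured the hydride crossing a four-membered arrangement of boron, oxygen, carbon and hydrogen. The forecaster reasoned that this arrangement would push the barrier up somewhat. A hydride going from a negatively charged boron to a positively charged carbon should still face a low climb. The forecaster reasoned that the group on C8 would give inductive stabilization and no conjugation, and that C8 would stay electrophilic. The forecaster expected a strongly exothermic reaction. The forecaster argued that the new carbon-hydrogen bond and a strengthened oxygen-boron bond would outweigh the lost boron-hydrogen bond.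

Before any number can mean anything, the convention has to be fixed: the level is ωB97M-V/def2-TZVP//B3LYP-D3(BJ)/def2-SVP in the gas phase and the energies are given in electronic energy, unless something else is named; a barrier is counted from the reactant at its lowest located minimum. How high, then, is the saddle point? The calculation arrives at a 14.5 kcal/mol barrier in electronic energy above the reactant at its lowest located minimum at ωB97M-V/def2-TZVP//B3LYP-D3(BJ)/def2-SVP in the gas phase. As to that height, the blind forecast of 10.0 kcal/mol for the barrier in electronic energy above the reactant at its lowest located minimum at ωB97M-V/def2-TZVP//B3LYP-D3(BJ)/def2-SVP in the gas phase came out 4.5 kcal/mol too low.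

Does one saddle point carry one number? Held on the same geometries, the question can be put to several methods: on the geometries optimised at B3LYP-D3(BJ)/def2-SVP, the saddle point's and those of the minima on both sides, the barrier in electronic energy above the reactant at its lowest located minimum in the gas phase comes to 15.8 kcal/mol at B3LYP-D3(BJ)/def2-SVP, 14.2 kcal/mol at M06-2X/6-311+G(d,p), 14.2 kcal/mol at PBE0-D3(BJ)/def2-TZVP and 14.5 kcal/mol at ωB97M-V/def2-TZVP. Each of two of these can be set directly against the method that made the geometries. In electronic energy in the gas phase, the change from B3LYP-D3(BJ)/def2-SVP to M06-2X/6-311+G(d,p)//B3LYP-D3(BJ)/def2-SVP lowers the barrier, counted from the reactant at its lowest located minimum, by 1.6 kcal/mol. In the same way, in electronic energy in the gas phase, the change from B3LYP-D3(BJ)/def2-SVP to PBE0-D3(BJ)/def2-TZVP//B3LYP-D3(BJ)/def2-SVP lowers the barrier, counted from the reactant at its lowest located minimum, by 1.6 kcal/mol.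

So far the molecule has stood alone; what happens once it is surrounded? Going from the gas phase to a conductor-like polarizable continuum model of acetonitrile at B3LYP-D3(BJ)/def2-SVP, in electronic energy, raises the barrier, counted from the reactant at its lowest located minimum, by 3.4 kcal/mol, and going from the gas phase to the SMD (solvation model based on density) continuum model of acetonitrile at B3LYP-D3(BJ)/def2-SVP, in electronic energy, raises the barrier, counted from the reactant at its lowest located minimum, by 3.9 kcal/mol. A second solvent puts the same question again. Going from the gas phase to a conductor-like polarizable continuum model of toluene at B3LYP-D3(BJ)/def2-SVP, in electronic energy, raises the barrier, counted from the reactant at its lowest located minimum, by 1.9 kcal/mol, and going from the gas phase to the SMD (solvation model based on density) continuum model of toluene at B3LYP-D3(BJ)/def2-SVP, in electronic energy, raises the barrier, counted from the reactant at its lowest located minimum, by 1.8 kcal/mol.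

Where does the step lead? The path closes with a reaction energy in electronic energy between the minima at the two ends of the path at ωB97M-V/def2-TZVP//B3LYP-D3(BJ)/def2-SVP in the gas phase that comes to -35.7 kcal/mol. The same path carries a reaction energy in electronic energy between the minima at the two ends of the path at B3LYP-D3(BJ)/def2-SVP in the gas phase that comes to -35.5 kcal/mol. The calculation also holds a reaction energy in electronic energy between the separate, relaxed molecules of the two sides at ωB97M-V/def2-TZVP//B3LYP-D3(BJ)/def2-SVP in the gas phase that comes to -36.5 kcal/mol. The blind forecast of -30.0 kcal/mol for the reaction energy in electronic energy between the separate, relaxed molecules of the two sides at ωB97M-V/def2-TZVP//B3LYP-D3(BJ)/def2-SVP in the gas phase came out 6.5 kcal/mol too high.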